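What is the barrier for the loss of carbon monoxide from `[O:5]=[C:10]1[O:7][C:4](c2ccccc2)=[C:2](F)[C:1]1=[O:6]`, and which numbers can stand for it?

In `[O:5]=[C:10]1[O:7][C:4](c2ccccc2)=[C:2](F)[C:1]1=[O:6]` the five-membered ring holds C2, C4, O7, C10 and C1. Fluorine sits on C2 and a phenyl group on C4. O7 links C4 to C10, C10 carries O5, and C1 carries O6. The bonds O7-C10 and C10-C1 break, which releases C10 and O5 as `[C-]#[O+]`. In the same step C2-C4 drops to a single bond, while O7-C4 and C1-C2 each rise to a double bond. This leaves `[O:6]=[C:1]=[C:2](F)[C:4](=[O:7])c1ccccc1`, a ketene with fluorine and a benzoyl group on C2.

The forecaster reasoned that O7-C10 should be a weak acyl-oxygen bond. It also reasoned that C10-C1 should be weak, with two electron-poor carbonyl carbons repelling each other. It expected the phenyl group to help by conjugating with the developing carbonyl. The forecaster thought the fluorine would oppose the step a little through lone-pair repulsion with the forming ketene. The forecaster concluded that the barrier should be that of a thermal decarbonylation run on heating. It reasoned that carbon monoxide should be exceptionally stable. The forecaster argued that two sigma bonds would be traded for a ketene pi bond and a triple bond. It concluded that the overall balance should be uphill.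

Energies are given in electronic energy at ωB97M-V/def2-TZVP//B3LYP-D3(BJ)/def2-SVP in the gas phase, unless something else is named, and a barrier is counted from the reactant at its lowest located minimum. For the loss of carbon monoxide, the calculation gives a 33.7 kcal/mol barrier in electronic energy above the reactant at its lowest located minimum at ωB97M-V/def2-TZVP//B3LYP-D3(BJ)/def2-SVP in the gas phase. The blind forecast of 31.0 kcal/mol for the barrier in electronic energy above the reactant at its lowest located minimum at ωB97M-V/def2-TZVP//B3LYP-D3(BJ)/def2-SVP in the gas phase came out 2.7 kcal/mol too low. Between the two sides there is a reaction energy in electronic energy between the separate, relaxed molecules of the two sides at ωB97M-V/def2-TZVP//B3LYP-D3(BJ)/def2-SVP in the gas phase that comes to 23.7 kcal/mol. The blind forecast of 8.0 kcal/mol for the reaction energy in electronic energy between the separate, relaxed molecules of the two sides at ωB97M-V/def2-TZVP//B3LYP-D3(BJ)/def2-SVP in the gas phase came out 15.7 kcal/mol too low.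

Now the saddle point itself can be quoted in other kinds of energy. With zero-point energy the step has a 30.5 kcal/mol barrier in electronic energy with zero-point energy above the reactant at its lowest located minimum at ωB97M-V/def2-TZVP//B3LYP-D3(BJ)/def2-SVP in the gas phase. Going from electronic energy to electronic energy with zero-point energy at B3LYP-D3(BJ)/def2-SVP in the gas phase lowers the barrier, counted from the reactant at its lowest located minimum, by 3.2 kcal/mol. In enthalpy the step has a 31.4 kcal/mol barrier in enthalpy above the reactant at its lowest located minimum at ωB97M-V/def2-TZVP//B3LYP-D3(BJ)/def2-SVP in the gas phase. The free energy of activation is the difference in Gibbs free energy between the saddle point and the reactant, and it is the quantity that enters a rate constant. The harmonic treatment gives a 28.9 kcal/mol barrier in free energy (harmonic, 1 atm) above the reactant at its lowest located minimum at ωB97M-V/def2-TZVP//B3LYP-D3(BJ)/def2-SVP in the gas phase. Treating the low modes after Grimme gives a 29.4 kcal/mol barrier in free energy (low modes after Grimme, 1 atm) above the reactant at its lowest located minimum at ωB97M-V/def2-TZVP//B3LYP-D3(BJ)/def2-SVP in the gas phase. The last choice is the standard state, where the harmonic treatment gives a 28.9 kcal/mol barrier in free energy (harmonic, 1 M) above the reactant at its lowest located minimum at ωB97M-V/def2-TZVP//B3LYP-D3(BJ)/def2-SVP in the gas phase. With the low modes after Grimme, the same standard state gives a 29.4 kcal/mol barrier in free energy (low modes after Grimme, 1 M) above the reactant at its lowest located minimum at ωB97M-V/def2-TZVP//B3LYP-D3(BJ)/def2-SVP in the gas phase.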